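In the ring compound `COC(=O)[c:4]1c(=O)o[cH:5][cH:1][cH:9]1`, C4 carries the methyl ester group and is bonded to the lactone carbonyl carbon and to C9. C5 is bonded to the ring oxygen and to C1, and it carries one hydrogen. Along this ring, C4, C9, C1 and C5 form a carbon chain, closed by the ring oxygen and the carbonyl carbon. In the alkene `O=[N+]([O-])[CH:3]=[CH2:6]`, C3 carries the nitro group and one hydrogen, and C6 is the methylene end. The step as drawn is `COC(=O)[c:4]1c(=O)o[cH:5][cH:1][cH:9]1.O=[N+]([O-])[CH:3]=[CH2:6]>>COC(=O)[C@:4]12C(=O)O[C@H:5]([CH:1]=[CH:9]1)[CH2:6][C@@H:3]2[N+](=O)[O-]`. The step drawn here, read from left to right, is a Diels-Alder reaction of a 2-pyrone with an alkene.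

Two bonds form: C4-C3 joins the carbon bearing the ester group to the carbon bearing the nitro group, and C5-C6 joins the carbon bearing the ring oxygen to the methylene end. In the drawn ring the double bonds lie at C4-C9 and C1-C5. C9-C1 rises to a double bond. C4-C9, C1-C5 and C3-C6 each drop to a single bond. In the product `COC(=O)[C@:4]12[CH:9]=[CH:1][C@H:5]([CH2:6][C@@H:3]1[N+](=O)[O-])OC2=O`, C4 has four carbon neighbours: the ester carbon, the lactone carbonyl carbon, C9 and C3. C5 is bonded to the ring oxygen, C1 and C6. The ester group and the nitro group stand on neighbouring carbons, C4 and C3. Three things stay open: where the transition state lies, how high it stands, and how far the bond changes have come there.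

The level is B3LYP-D3(BJ)/def2-SVP in the gas phase and the energies are given in electronic energy, unless something else is named; a barrier is counted from the complex of the two partners. The bond orders are of Wiberg's kind, in the IAO basis. Consider the atom pairs C4, C3 and C5, C6: 23% into the stretch of the path in which the bonds change, the electronic energy at B3LYP-D3(BJ)/def2-SVP in the gas phase stands at 13.6 kcal/mol above the complex of the two partners; C4-C3 is 2.55 Å long (bond order 0.11), C5-C6 is 2.31 Å long (0.18). Where does the transition state lie? The transition state comes at 44% of the stretch of the path in which the bonds change. How high does it stand? In the calculation, the climb comes out as a barrier in electronic energy above the complex of the two partners at B3LYP-D3(BJ)/def2-SVP in the gas phase that comes to 18.8 kcal/mol. Beside it stands a barrier in electronic energy above the complex of the two partners at ωB97M-V/def2-TZVP//B3LYP-D3(BJ)/def2-SVP in the gas phase that comes to 22.3 kcal/mol. How far have the bond changes come there? Judged by how far the bond changes have come at the transition state, 39% on average (under 40% early, over 60% late), the transition state is early; the per cent of the stretch says where it lies on the way, which is another measure. Along the path the bonds change in one stage.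

Return to the pairs C4, C3 and C5, C6: 96% into the stretch of the path in which the bonds change, the electronic energy at B3LYP-D3(BJ)/def2-SVP in the gas phase stands at 10.6 kcal/mol below the complex of the two partners; C4-C3 is 1.73 Å long (bond order 0.84), C5-C6 is 1.55 Å long (0.96). The point at 96% of that stretch is not the path's end: its energy stands 8.3 kcal/mol above the minimum at the product end of the path. The calculation gives a reaction energy in electronic energy between the minima at the two ends of the path at B3LYP-D3(BJ)/def2-SVP in the gas phase that comes to -18.9 kcal/mol. On the same geometries the more reliable ωB97M-V/def2-TZVP gives this step a reaction energy of -26.2 kcal/mol.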